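Let us put the reactant on the board, `C/[CH:2]=[N:5]/C[NH:1][CH:4]=O`, and read it from left to right. C2 carries a methyl group and one hydrogen, and it is doubly bonded to N5. N5 is joined to a methylene carbon, and that carbon is joined to N1. N1 bears a hydrogen and the formyl carbon C4, which holds the carbonyl oxygen and a hydrogen of its own. Beside it we draw the product, `C[CH:2]([N:5]1C[NH:1]1)[CH:4]=O`. There N5, the methylene carbon and N1 make a ring of three atoms, and the formyl group sits on C2 next to the methyl group.

Comparing the two drawings gives us the list of changes. C4-C2 forms. N1-N5 forms. N1-C4 breaks. C2-N5 drops to a single bond. The formyl group leaves one nitrogen and ends on carbon, while the two nitrogens are tied to each other. The reacting atoms C2, N5, N1 and C4 form a ring of four atoms at the transition state.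

What do we want to know? How high is the barrier? Where on the path does the transition state lie? Does the path have one stage or several? And how far has each of the changing bonds come at the top?

We need two conventions to read what comes next. On energies, unless something else is named, an energy here is an electronic energy at B3LYP-D3(BJ)/def2-SVP in the gas phase, and a barrier is counted from the minimum at the reactant end of the path. On bonding, by bond order is meant the Wiberg bond order in the IAO basis, by charge the IAO charge.

Now we walk from the reactant end. We stop in the middle of the stretch and look at the distance of the formyl carbon from C2, at the gap between the two nitrogens, and at the bond that still holds the formyl group on nitrogen: at 51% of the stretch of the path in which the bonds change the electronic energy at B3LYP-D3(BJ)/def2-SVP in the gas phase is 86.6 kcal/mol above the minimum at the reactant end of the path, with C4-C2 at 1.85 Å (bond order 0.44), N1-N5 at 1.99 Å (0.27), N1-C4 at 1.60 Å (0.82).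

Where is the top from here? In the calculation, the transition state lies at 64% of the stretch of the path in which the bonds change. As for its character, judged by how far the bond changes have come, the transition state is central. For the height, the computed path has a barrier of 94.8 kcal/mol in electronic energy above the minimum at the reactant end of the path at B3LYP-D3(BJ)/def2-SVP in the gas phase. On the same geometries the second method yields a barrier of 96.3 kcal/mol in electronic energy above the minimum at the reactant end of the path at ωB97M-V/def2-TZVP//B3LYP-D3(BJ)/def2-SVP in the gas phase.

How do the bonds stand relative to each other at that point? For the two new bonds, at the transition state, C4-C2 is further along than N1-N5. Set against the bond to be given up, at the transition state, C4-C2 is further along than N1-C4. On the shape of the whole, the path runs in one stage.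

What remains is the product side. We look at the same three distances again, now with an eye on the small ring and on the old link between nitrogen and the formyl carbon: at 97% of the stretch of the path in which the bonds change the electronic energy at B3LYP-D3(BJ)/def2-SVP in the gas phase is 67.9 kcal/mol above the minimum at the reactant end of the path, with C4-C2 at 1.55 Å (bond order 0.93), N1-N5 at 1.56 Å (0.93), N1-C4 at 2.10 Å (0.17).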